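Diazomethane, `[CH2:5]=[N+:4]=[N-:9]`, has a methylene end, C5, which carries two hydrogens. C5 is joined to the central nitrogen N4, which bears a formal positive charge, and N4 is joined to the terminal nitrogen N9, which bears a formal negative charge. The alkyne `C[C:7]#[C:8]c1ccccc1Cl` has two different triple-bond carbons. C7 carries a methyl group, and C8 carries a chlorophenyl ring, with the chlorine on the ring carbon next to the one bonded to C8. Neither alkyne carbon carries a hydrogen.

Which atom can go to which? The chain of C5, N4 and N9 has to close by its two ends onto the two alkyne carbons, and that can be done in two ways. Path 1 joins C5 to C7 and N9 to C8, with the aryl-bearing carbon next to nitrogen: `[CH2:5]=[N+:4]=[N-:9].C[C:7]#[C:8]c1ccccc1Cl>>C[C:7]1=[C:8](c2ccccc2Cl)[N:9]=[N:4][CH2:5]1`. Path 2 joins C5 to C8 and N9 to C7, with the methyl-bearing carbon next to nitrogen: `[CH2:5]=[N+:4]=[N-:9].C[C:7]#[C:8]c1ccccc1Cl>>C[C:7]1=[C:8](c2ccccc2Cl)[CH2:5][N:4]=[N:9]1`. Either way two bonds form, and the product is a ring of five atoms with a nitrogen-nitrogen double bond and a carbon-carbon double bond. In both products C5-N4 drops to a single bond.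

Which way should the structures lean? The forecaster reasoned that C5 would be the nucleophilic end and would reach its alkyne carbon ahead of N9. On path 1 the charge or radical character left on C8 should spread into the aryl ring. The chlorine should add a further inductive help. On path 2 that character should sit on C7 beside a methyl group with no such help to offer. The forecaster thought that path 2 would also press the methylene against the ring and its chlorine and twist the ring out of conjugation. On path 1 the ring should face only the slim nitrogen end. The forecaster expected that path 1 would have the lower barrier.

Energies are given in electronic energy at ωB97M-V/def2-TZVP//B3LYP-D3(BJ)/def2-SVP in the gas phase and a barrier is counted from the separated molecules, unless something else is named. As to the two barriers, the blind forecast that path 1 would have the lower barrier does not hold: the barrier in electronic energy above the separated molecules at ωB97M-V/def2-TZVP//B3LYP-D3(BJ)/def2-SVP in the gas phase on path 1, 17.9 kcal/mol, and that on path 2, 17.6 kcal/mol, are about the same.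

What does each transition state look like? On each path the reacting atoms form a ring of five atoms there. Bond orders are Wiberg bond orders in the IAO basis, at B3LYP-D3(BJ)/def2-SVP. The optimised structure shows C5-C7 at 2.17 Å and N9-C8 at 2.47 Å at the transition state of path 1. C5-C7 has made 33% of its change in bond order, and N9-C8 has made 18% of its change in bond order. At the transition state of path 1, N9-C8 is less advanced than C5-C7.

Turning to the other path, the calculation has C5-C8 at 2.25 Å and N9-C7 at 2.28 Å at the transition state of path 2. C5-C8 has made 29% of its change in bond order, and N9-C7 has made 24% of its change in bond order. At the transition state of path 2, C5-C8 and N9-C7 are about equally far along.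

Where on the way to the products do these two saddle points stand? The transition state is early in both paths.

How do the two barriers stand side by side? In the calculation, the barrier in electronic energy above the separated molecules at ωB97M-V/def2-TZVP//B3LYP-D3(BJ)/def2-SVP in the gas phase of path 2 and that of path 1 lie 0.3 kcal/mol apart, which counts as about the same. Path 2 and path 1 lie too close to name a winner.

A second pair of barriers can be set beside these: the barrier in electronic energy above the separated molecules at B3LYP-D3(BJ)/def2-SVP in the gas phase on path 1, 14.3 kcal/mol, and that on path 2, 14.2 kcal/mol, are about the same.

The two products remain to be compared: the reaction energy in electronic energy between the separate, relaxed molecules of the two sides at ωB97M-V/def2-TZVP//B3LYP-D3(BJ)/def2-SVP in the gas phase on path 1, -55.0 kcal/mol, and that on path 2, -55.5 kcal/mol, are about the same.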